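The groups on the reacting atoms can be read directly from the reaction as drawn, `[BH3-:6][NH3+:4].CC/[CH:9]=[N:3]/C>>[BH2:6][NH2:4].CC[CH2:9][NH:3]C`. As drawn, from left to right, this step is a transfer of two hydrogens from an amine borane to an imine. In the amine borane `[BH3-:6][NH3+:4]`, boron atom B6 is joined to nitrogen atom N4 by a single bond. B6 carries three hydrogens, one of them H6, and a formal negative charge. N4 carries three hydrogens, one of them H4, and a formal positive charge. The two hydrogens that are transferred therefore stand on neighbouring atoms of one molecule, one on boron and one on nitrogen. The imine `CC/[CH:9]=[N:3]/C` has a double bond between carbon C9 and nitrogen N3. C9 carries one hydrogen and an ethyl group, while N3 carries a methyl group and no hydrogen. Two bonds break in the amine borane: H4-N4 breaks, and B6-H6 breaks. Two bonds form at the imine. The hydrogen from nitrogen passes to nitrogen, so H4-N3 forms. The hydrogen from boron passes to carbon, so H6-C9 forms. In the same step, C9-N3 drops to a single bond. The ethyl group on C9 and the methyl group on N3 are carried through as drawn. The boron-containing product `[BH2:6][NH2:4]` has two hydrogens on B6 and two on N4, and it bears no formal charges. In the amine `CC[CH2:9][NH:3]C`, the new hydrogen (the former H6) stands on C9 and the new hydrogen (the former H4) stands on N3. Barriers from the separated molecules, in electronic energy, in the gas phase, on geometries optimised at B3LYP-D3(BJ)/def2-SVP. The barrier of this step: 11.0 kcal/mol at M06-2X/def2-TZVP; 12.7 kcal/mol at ωB97M-V/def2-TZVP; the move, +1.7 kcal/mol. Over 52 steps of the class, computed alike, that change has a median of +1.5 kcal/mol; its middle eight tenths run from +0.8 kcal/mol to +2.1 kcal/mol: this step lies inside that span. The barrier at M06-2X/def2-TZVP with the class's median added came within 0.7 kcal/mol of the barrier at ωB97M-V/def2-TZVP in eight of ten or more of these steps: allow for as much on a next step of the class. On this step itself 11.0 kcal/mol with the median added gives 12.5 kcal/mol, 0.2 kcal/mol from the 12.7 kcal/mol at ωB97M-V/def2-TZVP: within that allowance; taken as it is, the barrier at M06-2X/def2-TZVP misses that at ωB97M-V/def2-TZVP by 1.7 kcal/mol; this step is one of the 52 steps counted.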